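How high is the barrier when a sulfonylated saturated ring leaves its chair? The case discussed here is `c1(NC(NC)=O)ncc(cc1Oc1c(nccc1)C)[S:2][CH:3]1[CH2:6][CH2:4][N:5](S(C)(=O)=O)[CH2:7][CH2:1]1`. OrbMol v2 (a neural network potential) supplied structures and energies. The drawing holds a saturated ring, C6-C4-N5-C7-C1-C3, with the nitrogen N5 at one end and the carbon C3 at the opposite end. N5 carries a methylsulfonyl group. C3 carries the sulfur S2, and S2 links the ring to a pyridine that bears a methylurea group and, on the neighbouring ring carbon, an oxygen leading to a methylated pyridine. The atoms C1, C7, C4 and C6 carry hydrogens alone, and these four stand on either side of the line from N5 to C3. The motion is a piperidine ring passing out of its chair. The drawing leaves several questions open. Which chair is the starting point, and where does the ring go from there? How far does the puckering of the ring change along the path, and what happens at N5, the atom bearing the sulfonyl group? How much energy does the passage cost in each direction? The chair is the one in which S2 on C3 is equatorial. The two minima are a chair and a twist-boat. The ring's puckering amplitude moves from 0.55 Å through 0.55 Å at the saddle to 0.76 Å. At the transition state the angle sum at N5 comes to 357°; it is about 350° in the chair and about 355° in the twist-boat. Barriers start from the first minimum, as gas-phase electronic energy. The path out of the chair crosses a barrier of 9.8 kcal/mol. The path began from a single initial conformer. The twist-boat side of the path has a barrier of 5.0 kcal/mol for the way back. The potential was trained to match ωB97M-V with def2-TZVPD. The second minimum sits 4.8 kcal/mol above the first. Other ways out of this chair, and the other chair, were not computed.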